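Question: in the step `COC(=O)[CH:2]=[N+:9]=[N-:6].C[C:5]1=[CH:3]C1>>COC(=O)[C@H:2]1[N:9]=[N:6][C@@H:3]2C[C@:5]12C`, which bonds are new on the product side, which are gone, and between which labelled atoms?

In the diazo compound `COC(=O)[CH:2]=[N+:9]=[N-:6]`, C2 carries one hydrogen and a methyl ester group, and N9 and N6 extend the chain from C2, with a formal positive charge on N9 and a formal negative charge on N6. The partner `C[C:5]1=[CH:3]C1` is a three-membered carbon ring whose double bond C5-C3 joins a carbon bearing a methyl group to a carbon bearing one hydrogen; a methylene carbon completes the ring. As drawn, from left to right, this step is a 1,3-dipolar cycloaddition of a diazo compound to an alkene.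

The product `COC(=O)[C@H:2]1[N:9]=[N:6][C@@H:3]2C[C@:5]12C` is a single neutral molecule with no formal charges. Its five-membered ring runs through C2, N9, N6, C3 and C5, has a double bond between the two nitrogens, and shares the bond between C3 and C5 with the three-membered carbon ring. Two bonds form: C2-C5 joins the ester-bearing carbon to the methyl-bearing ring carbon, and N6-C3 joins the end nitrogen to the ring carbon with the hydrogen. No bond breaks as drawn. C2-N9 drops to a single bond, and C5-C3 drops to a single bond. The product is drawn with a defined configuration at C2, C3 and C5.

Both levels are run on one set of geometries, from B3LYP-D3(BJ)/def2-SVP; the comparison is of electronic energies in the gas phase; by reaction energy is meant the difference between the separate, relaxed molecules of the two sides. This step's reaction energy reads -48.7 kcal/mol at B3LYP-D3(BJ)/def2-SVP and -43.9 kcal/mol at B3LYP-D3(BJ)/def2-TZVP: a shift of +4.8 kcal/mol. For this class (719 counted steps), the median shift is +4.7 kcal/mol, with eight of ten between +3.8 kcal/mol and +6.3 kcal/mol; this step, one of those counted, lies inside that span. For a further step in this class, the class's rule gives its reaction energy at B3LYP-D3(BJ)/def2-TZVP as the one at B3LYP-D3(BJ)/def2-SVP plus 4.7 kcal/mol, allowing 1.6 kcal/mol, that span's farthest reach from its median; the margin tells how well the one level can stand in for the other in this class, not how accurate either is. Applied to this step, the rule turns -48.7 kcal/mol into -44.0 kcal/mol (plus 4.7 kcal/mol); at B3LYP-D3(BJ)/def2-TZVP the calculation gives -43.9 kcal/mol; the difference, 0.1 kcal/mol, is inside the margin. With the geometries unchanged, a better level, ωB97M-V/def2-TZVP, gives this step a reaction energy of -54.9 kcal/mol.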